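Which groups sit on the reacting atoms of `C[C:8]#[N+:3][S-:1].C[C:9](c1ncco1)=[O:2]>>C[C:8]1=[N:3][S:1][O:2][C@:9]1(C)c1ncco1`? The left side holds two molecules. One is a nitrile sulfide: C8 carries a methyl group and a triple bond to N3, which bears a formal positive charge, and N3 is joined to S1, the end of the chain, which bears a formal negative charge. The other is a ketone: C9 carries a methyl group, a double bond to O2 and an oxazole ring, joined through the ring carbon that lies between the ring nitrogen and the ring oxygen.

As drawn, from left to right, this step is a 1,3-dipolar cycloaddition of a nitrile sulfide to a carbonyl group. This way round is one of two ways in which these two partners could add; calculation alone does not settle which way such partners take in an experiment.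

Which bonds are new on the product side? C8-C9 forms between the nitrile carbon and the carbonyl carbon, and S1-O2 forms between the sulfur end and the carbonyl oxygen.

Which bonds are lost? No bond breaks outright. C8-N3 drops to a double bond, and C9-O2 drops to a single bond.

What stands on the right? The product is one neutral molecule built on a five-membered ring, with the atoms C8, N3, S1, O2 and C9 in that order. C9 now holds four different groups, the methyl group, the oxazole ring, O2 and C8, and is drawn with one defined configuration.

By reaction energy is meant the difference between the separate, relaxed molecules of the two sides; the energies are electronic, in the gas phase; both levels are run on one set of geometries, from B3LYP-D3(BJ)/def2-SVP. This step's reaction energy reads -2.2 kcal/mol at B3LYP/def2-SVP and -10.6 kcal/mol at B3LYP-D3(BJ)/def2-SVP: the reaction energy shifts by -8.4 kcal/mol. For this class (63 counted steps), the same change of level shifts the reaction energy by -7.3 kcal/mol in the median, by -9.4 kcal/mol to -5.6 kcal/mol in eight of ten; this step, not one of those counted, lies inside that span. As to a further step of the class, take 7.3 kcal/mol off its reaction energy at B3LYP/def2-SVP to estimate the one at B3LYP-D3(BJ)/def2-SVP, usually to within 2.1 kcal/mol, as far as that span reaches from the median; the margin tells how well the one level can stand in for the other in this class, not how accurate either is. This step by the rule: -2.2 kcal/mol less 7.3 kcal/mol comes to -9.5 kcal/mol, where B3LYP-D3(BJ)/def2-SVP gives -10.6 kcal/mol; the difference, 1.1 kcal/mol, is inside the margin.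

How often such an estimate holds was counted on some computed cases of the class; for further cases it may hold less often.

With the geometries unchanged, a better level, ωB97M-V/def2-TZVP, gives this step a reaction energy of -21.9 kcal/mol.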